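`C[N-:5][N+:6]#[C:4]C(F)(F)F.C/[CH:1]=[CH:8]/CO`

Two bonds have to be made here, C4-C8 and N5-C1, and none has to be broken outright. The partners are `C[N-:5][N+:6]#[C:4]C(F)(F)F`, in which the carbon C4 carries a trifluoromethyl group and the nitrogen N5 carries a methyl group and a formal negative charge, and `C/[CH:1]=[CH:8]/CO`, an alkene whose C1 bears a methyl group and whose C8 bears a hydroxymethyl group. The product is `C[N:5]1[N:6]=[C:4](C(F)(F)F)[C@H:8](CO)[C@H:1]1C`. Reading the drawings side by side tells the rest of the bookkeeping. The triple bond C4-N6 becomes a double bond in the ring. The alkene bond C8-C1 drops to a single bond. N6 sits between C4 and N5 throughout, so the three atoms C4, N6 and N5 bridge the two alkene carbons and a ring of five atoms results. The two new stereocentres are C8 and C1, the former alkene carbons.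

That leaves the things a drawing cannot tell. Where on the path does the top of the hill lie? How high is it? What do the two new bonds look like at that point, and in which order do they close?

Two conventions come ahead of the numbers. On energies, barriers are counted from the complex of the two partners; unless something else is named they are given in electronic energy, in the gas phase, at B3LYP-D3(BJ)/def2-SVP. On bonding, by bond order is meant the Wiberg bond order in the IAO basis, by charge the IAO charge.

Start at the summit, and look at the two gaps between the partners, the carbon-carbon one on the side of the trifluoromethyl and hydroxymethyl groups, and the nitrogen-carbon one on the side of the two methyl groups. In the calculation, 24% into the stretch of the path in which the bonds change, the electronic energy at B3LYP-D3(BJ)/def2-SVP in the gas phase stands at 9.3 kcal/mol above the complex of the two partners; C4-C8 is 2.29 Å long (bond order 0.24), N5-C1 is 2.62 Å long (0.14). As to location, the transition state comes at 24% of the stretch of the path in which the bonds change. The height of the hill is then a barrier in electronic energy above the complex of the two partners at B3LYP-D3(BJ)/def2-SVP in the gas phase that comes to 9.3 kcal/mol. A single-point check on the same geometries returns a barrier in electronic energy above the complex of the two partners at ωB97M-V/def2-TZVP//B3LYP-D3(BJ)/def2-SVP in the gas phase that comes to 11.0 kcal/mol.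

How does the route beyond the summit look: is there a resting place between the closing of one bond and the closing of the other? The computed profile settles this plainly: the path has a single stage.

Which of the two gaps closes first is the next question, and it matters to anyone who wants to picture the ring being stitched shut. Followed along the whole route, along the path N5-C1 lags behind C4-C8. Each bond has its own milestone to show this. On the carbon side, C4-C8 reaches half of its change at 40% of the stretch of the path in which the bonds change. On the nitrogen side, N5-C1 reaches half of its change at 58% of that stretch.

The last thing to inspect is a point on the product side of the route. The ring atoms are all in place there, and the two quantities to watch are again the lengths and bond orders of the two new bonds, next to the energy of the system relative to where it began. The optimised path shows that 75% into the stretch of the path in which the bonds change, the electronic energy at B3LYP-D3(BJ)/def2-SVP in the gas phase stands at 20.6 kcal/mol below the complex of the two partners; C4-C8 is 1.57 Å long (bond order 0.92), N5-C1 is 2.06 Å long (0.64).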